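Groups first, straight off the drawing: `FC(F)(F)[C:5]1=[C:4](c2ncco2)[CH2:3][C:7](=[O:6])[CH2:1]1>>[O+:6]#[C-:7].FC(F)(F)[C:5]([C:4](c1ncco1)=[CH2:3])=[CH2:1]`. C5 carries a trifluoromethyl group. C4 carries an oxazole ring, bonded through the ring carbon that lies between its nitrogen and its oxygen. C4 and C5 share the double bond of the carbocycle, and each has one methylene neighbour: C3 on C4, C1 on C5. Those two methylene carbons flank the carbonyl carbon C7, which bears O6. The starting molecule is a cyclic ketone with a five-membered carbon ring and one double bond in that ring.

Everything happens around C7. C3-C7 breaks and C1-C7 breaks in the same step, which takes C7 out of the ring with O6 attached, as carbon monoxide. C7 bore two ring bonds and a double bond to O6; now O6 is its only partner. The other product is an open-chain diene. C3-C4 rises to a double bond, C5-C1 rises to a double bond, and C4-C5 drops to a single bond; in the carbon monoxide, C7-O6 rises to a triple bond. C3 and C1, ring members at the start, are now the two methylene ends of the diene.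

For this reaction's class there is a card (the numbers of one class's reactions, counted together), made from 32 reactions that we computed ourselves; as drawn, each is a cheletropic loss of carbon monoxide from a cyclic ketone to a diene; all of them start from a 3-cyclopentenone with a chloro, methoxycarbonyl, methyl, phenyl or trifluoromethyl group on one double-bond carbon and an aryl or hetaryl group on the other. Among the card's reactions the group on the other double-bond carbon changes. The level is ωB97M-V/def2-TZVP//B3LYP-D3(BJ)/def2-SVP in the gas phase, the energies are electronic, and a barrier counts from the minimum at the reactant end of the path. 57.3 kcal/mol is the card's median barrier, and 55.0 kcal/mol to 58.1 kcal/mol holds eight of ten of its barriers. Tried on its own members, each left out in turn, the median of the others misses the calculated barrier by 0.9 kcal/mol on the mean; 81% of these estimates lie within two kcal/mol. Made without this reaction, the estimate is 57.3 kcal/mol. This reaction's barrier from the calculation itself is 57.1 kcal/mol. Among the card's barriers this one lies inside the span that holds eight of ten. The estimate came out 0.2 kcal/mol too high, a miss smaller than the card's mean error of 0.9 kcal/mol. The two breaking bonds go by length on the card: the shorter of each reaction with the shorter ones, the longer with the longer; at the saddle point, for the shorter breaking bond (C3-C7 here) eight of ten of the card's reactions have 2.07 Å to 2.12 Å, the card estimates 2.08 Å, and the calculation gives 2.09 Å; for the longer breaking bond (C1-C7 here) eight of ten of the card's reactions have 2.13 Å to 2.19 Å, the card estimates 2.16 Å, and the calculation gives 2.19 Å.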